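`C[Si](C)(C)C[C@H:1]1[CH:3]=[C:4](C)[O:7]1>>C[Si](C)(C)C/[CH:1]=[CH:3]/[C:4](C)=[O:7]`

`C[C:4]1=[CH:3][C@@H:1](c2ccncc2)[O:7]1>>C[C:4](/[CH:3]=[CH:1]/c1ccncc1)=[O:7]`

One class holds both reactions shown: taken from left to right as drawn, either one is a four-electron ring opening of a 2H-oxete.

The single change between the two reactions is the group on C1: a (trimethylsilyl)methyl group in the (trimethylsilyl)methyl member, a 4-pyridyl group in the 4-pyridyl member. On the left-hand side of each stands the four-membered ring, made up of C1, C3, C4 and O7, with its double bond between C3 and C4. On the right-hand side stands an open chain, a methyl ketone with a carbon-carbon double bond next to the carbonyl group. In both members the same bonds change. O7-C1 breaks, and the ring is gone. O7-C4 rises to a double bond, the carbonyl group of the right-hand side. C3-C1 rises to a double bond, drawn trans. C4-C3 drops to a single bond. On both sides the changed group sits directly on C1, an atom whose bonds change. On the left C1 is the ring carbon bonded to O7; on the right it is the outer end of the new double bond, with C3 between it and the carbonyl carbon C4. In the (trimethylsilyl)methyl member a methylene carbon joins C1, and the silicon stands one atom further off. In the 4-pyridyl member a ring carbon joins C1, and the ring nitrogen lies across that ring from it.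

Lower means more negative or less positive, and a lower member is named only where the two differ by more than 1.0 kcal/mol; what is compared throughout is the electronic reaction energy at B3LYP-D3(BJ)/def2-SVP; one definition serves both members: right-hand side less left-hand side, taken between the reactant and the product, each at its lowest located minimum; the four numbers rest on the structures optimised in the gas phase.

The (trimethylsilyl)methyl member has a reaction energy of -28.7 kcal/mol in the gas phase, the 4-pyridyl member one of -30.8 kcal/mol; the two differ by 2.1 kcal/mol, with the 4-pyridyl member the lower.

The reaction energies in a conductor-like polarizable continuum model of toluene are -30.1 kcal/mol (the (trimethylsilyl)methyl member) and -31.7 kcal/mol (the 4-pyridyl member); the two differ by 1.6 kcal/mol, with the 4-pyridyl member the lower.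

The difference, the 4-pyridyl member's reaction energy less the (trimethylsilyl)methyl member's, is itself a reaction energy: that of a formal exchange, the 4-pyridyl member's reaction run forwards and the (trimethylsilyl)methyl member's run backwards.

Putting the conductor-like model of toluene in place of the gas phase shifts the (trimethylsilyl)methyl member's reaction energy by -1.4 kcal/mol and the 4-pyridyl member's by -0.9 kcal/mol; the difference reads -2.1 kcal/mol in the gas phase and -1.6 kcal/mol in the conductor-like model of toluene and so changes by 0.5 kcal/mol.

From 264 reactions of this class 368 pairs were formed and counted: 0.3 kcal/mol is the median size of a difference's change, 0.5 kcal/mol that of a reaction energy's shift; in eight pairs out of ten the change is 0.6 kcal/mol or less; 303 pairs can be ranked in the gas phase, and in the conductor-like model of toluene the ranking is unchanged in 295, reversed in none and lost, as too close, in 8; this pair was itself counted.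

Given a further pair from this class, take the difference as it stands in the gas phase and use that value in the conductor-like model of toluene: eight pairs out of ten stay within 0.6 kcal/mol; in 295 of the 303 ranked pairs the lower member stays the same; one reaction energy alone shifts by 0.5 kcal/mol in the median, more than the 0.3 kcal/mol of a difference but short of double; agreement between the two settings is counted; the accuracy of the continuum model is a separate matter.

This pair: a change of 0.5 kcal/mol in the difference, within the 0.6 kcal/mol that covers eight pairs in ten; and the 4-pyridyl member keeps the lower reaction energy from the gas phase to the conductor-like model of toluene.

How often such an estimate holds was counted on some computed cases of the class; for further cases it may hold less often.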